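The forecaster thought of four atoms against two on seeing this drawing: `[CH2:8]=[CH:9][CH:7]=[O:2].C/[CH:4]=[CH:1]/Sc1ccccc1>>C[C@@H:4]1[CH2:8][CH:9]=[CH:7][O:2][C@H:1]1Sc1ccccc1`. The step drawn here, read from left to right, is a hetero-Diels-Alder reaction of a heterodiene with an alkene. The donor group on the alkene sits under the heterodiene's two inner atoms, and the group on the alkene's other carbon points away from them. I fix the names. Partner A is `[CH2:8]=[CH:9][CH:7]=[O:2]`, which bears O2, C7, C8 and C9, and partner B is `C/[CH:4]=[CH:1]/Sc1ccccc1`, which bears C1 and C4. I read the labels next. C8 is the methylene end of partner A, and O2 is its carbonyl oxygen. C4 carries the methyl group, and C1 carries the sulfur. Two bonds form: C8-C4 and O2-C1. C7-O2 drops to a single bond, C8-C9 drops to a single bond, C4-C1 drops to a single bond, and C9-C7 rises to a double bond. The product ring has six atoms.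

Now I follow the forecaster, one step at a time. The forecaster reasoned that partner A would be the electron-poor side. It reasoned that the empty orbital of partner A would be largest at C8. The forecaster argued that the sulfur lone pair would push density onto C4. The forecaster concluded that contact would open between C8 and C4. It pictured positive charge building at C1 and negative charge building on O2 as that bond developed. The forecaster reasoned that O2-C1 would then close on a carbon already partly cationic. C8-C4 should be fairly short at the transition state. O2-C1 should be long, with bonding there only beginning. On the height, the forecaster judged that sulfur would activate somewhat less than oxygen. It thought the methyl group would add a little cost. It inferred a barrier from these two effects. It concluded that the transition state would be early, since both forming bonds would still be long and the charge separation only partly developed.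

I turn to the calculation and start at the saddle point. The calculation locates it with a single imaginary frequency of 383i cm-1. The reacting atoms form a ring of six atoms there, and the arrangement is exo with respect to the methyl group. The path has a single stage.

I take the carbon-carbon contact now. The optimised structure has C8-C4 measuring 1.87 Å at the transition state, and the forecast of 2.10 Å for C8-C4 was 0.23 Å too long. For scale, the finished ring has C8-C4 measuring 1.54 Å at the product end of the path. I move to the oxygen side of the ring. The same structure has O2-C1 measuring 2.66 Å at the transition state, and the forecast of 2.62 Å for O2-C1 was 0.04 Å too short, which counts as a hit. The finished ring has O2-C1 measuring 1.43 Å at the product end of the path.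

Lengths are one measure, and I want a second. Bond orders are Wiberg bond orders in the IAO basis and charges are IAO charges, at B3LYP-D3(BJ)/def2-SVP. How far has each forming bond come? The saddle point has C8-C4 with a bond order of 0.59 at the transition state and O2-C1 with a bond order of 0.12. C8-C4 stands at 58% of its change in bond order, and O2-C1 stands at 13% of its change in bond order. The two forming bonds have made 36% of their change in bond order on average. The blind forecast that the transition state would be early holds: this is an early transition state. At the transition state, O2-C1 is less advanced than C8-C4. The motion over the saddle point tells me the same thing in its own terms. C8-C4 makes up 93% of the stretching of the two forming bonds in the imaginary mode, and O2-C1 makes up 7% of the stretching of the two forming bonds in the imaginary mode.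

Next I check the bonds already drawn in the two molecules. Inside partner A I read C8-C9 with a bond order of 1.33 at the transition state, C9-C7 with a bond order of 1.32 and C7-O2 with a bond order of 1.57. On partner B I read C4-C1 with a bond order of 1.35.

Now the flow of charge between the molecules. Partner B has given up 0.30 e of charge at the transition state, and partner A has taken up 0.30 e of charge at the transition state. I look at the orbitals of the two molecules. Partner B has the HOMO of partner B at -5.7 eV at B3LYP-D3(BJ)/def2-SVP, and partner A has the LUMO of partner A at -2.1 eV at B3LYP-D3(BJ)/def2-SVP. The gap from the HOMO of partner A to the LUMO of partner B at B3LYP-D3(BJ)/def2-SVP, 6.7 eV, is larger than the gap from the HOMO of partner B to the LUMO of partner A at B3LYP-D3(BJ)/def2-SVP, 3.6 eV.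

Energy comes last. Unless the sentence names something else, read every energy as electronic energy at ωB97M-V/def2-TZVP on geometries from B3LYP-D3(BJ)/def2-SVP in the gas phase and every barrier as measured from the separated molecules. For the whole step, the calculation gives a -30.9 kcal/mol reaction energy in electronic energy between the separate, relaxed molecules of the two sides at ωB97M-V/def2-TZVP//B3LYP-D3(BJ)/def2-SVP in the gas phase. What does it cost to reach the saddle point? I split that cost by partner. The electronic distortion energy of partner B at B3LYP-D3(BJ)/def2-SVP in the gas phase, 16.5 kcal/mol, is smaller than that of partner A, 20.0 kcal/mol. The 20.0 kcal/mol of electronic energy to distort partner A, the 16.5 kcal/mol of electronic energy to distort partner B and the electronic interaction energy of -26.4 kcal/mol between them add up to the barrier of 10.1 kcal/mol in electronic energy above the separated molecules at B3LYP-D3(BJ)/def2-SVP in the gas phase. One number remains. The calculation arrives at a barrier of 18.1 kcal/mol in electronic energy above the separated molecules at ωB97M-V/def2-TZVP//B3LYP-D3(BJ)/def2-SVP in the gas phase, and the blind forecast of 17.0 kcal/mol for the barrier in electronic energy above the separated molecules at ωB97M-V/def2-TZVP//B3LYP-D3(BJ)/def2-SVP in the gas phase was 1.1 kcal/mol too low, which counts as a hit.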